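The question: how far does the barrier of the step `CCC[c:10]1[cH:12][cH:5][cH:13][c:7]([O:1][CH2:6][CH:11]=[CH2:8])[cH:2]1>>CCC[C:10]1=[CH:2][C:7](=[O:1])[C@@H:13]([CH2:8][CH:11]=[CH2:6])[CH:5]=[CH:12]1` differ from one level of theory to another when the structures are optimised at a single level?

In the reactant, C7 of the benzene ring carries the ether oxygen O1, and O1 carries the allyl chain through its methylene end C6; C6 is joined to C11, and C11 to the terminal carbon C8 by a double bond. Next to C7 stand two ring carbons, C13 and C2, each bearing a hydrogen. The propyl group stands on C10, which is bonded to C2 and lies across the ring from C13. The product keeps the six-membered carbon ring, now with a carbonyl at C7, a hydrogen and the allyl chain on C13, and the propyl group still on C10.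

Reading the two sides against each other, C13-C8 forms and O1-C6 breaks. C7-O1 and C6-C11 each rise to a double bond, and C11-C8 drops to a single bond. In the ring, C13-C7, C7-C2, C13-C5 and C12-C10 each drop to a single bond, while C5-C12 and C10-C2 each rise to a double bond. The step drawn here, read from left to right, is a Claisen-type [3,3]-sigmatropic rearrangement of an allyl vinyl or allyl aryl ether, sulfide or amine. At the saddle point six of the labelled atoms form a ring, and its shape is a chair.

The saddle point and the minima on both sides were optimised at B3LYP-D3(BJ)/def2-SVP, and each other level below is a single point on those geometries. What follows is electronic energy at B3LYP-D3(BJ)/def2-SVP in the gas phase, with each barrier counted from the reactant at its lowest located minimum, wherever nothing else is named. What does the dispersion term do to the barrier? What do the two levels with another functional and another basis set do to it, and how high is it at each level?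

The dispersion term comes first. In the calculation, at B3LYP-D3(BJ)/def2-SVP, in electronic energy, the D3(BJ) dispersion term lowers the barrier, counted from the reactant at its lowest located minimum, by 4.2 kcal/mol. The next two levels differ from the geometry's own in both functional and basis set. Taking the first of them, the calculation has it that from B3LYP-D3(BJ)/def2-SVP to PBE0-D3(BJ)/def2-TZVP//B3LYP-D3(BJ)/def2-SVP the barrier, counted from the reactant at its lowest located minimum, rises by 1.4 kcal/mol; both barriers are in electronic energy in the gas phase. For the remaining level, from B3LYP-D3(BJ)/def2-SVP to ωB97M-V/def2-TZVP//B3LYP-D3(BJ)/def2-SVP the barrier, counted from the reactant at its lowest located minimum, rises by 5.9 kcal/mol; both barriers are in electronic energy in the gas phase.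

How high, then, is the barrier itself at each level? As computed, on the geometries optimised at B3LYP-D3(BJ)/def2-SVP, the saddle point's and those of the minima on both sides, the barrier in electronic energy above the reactant at its lowest located minimum in the gas phase comes to 34.4 kcal/mol at B3LYP-D3(BJ)/def2-SVP, 38.6 kcal/mol at B3LYP/def2-SVP, 35.8 kcal/mol at PBE0-D3(BJ)/def2-TZVP and 40.3 kcal/mol at ωB97M-V/def2-TZVP.

Now the two ends of the path: what energy separates reactant and product? The step carries a reaction energy of 9.1 kcal/mol between the reactant and the product, each at its lowest located minimum, in electronic energy at B3LYP-D3(BJ)/def2-SVP in the gas phase. Next, in the same order of levels, stands a reaction energy of 10.8 kcal/mol between the reactant and the product, each at its lowest located minimum, in electronic energy at B3LYP/def2-SVP//B3LYP-D3(BJ)/def2-SVP in the gas phase. Then come a reaction energy of 8.4 kcal/mol between the reactant and the product, each at its lowest located minimum, in electronic energy at PBE0-D3(BJ)/def2-TZVP//B3LYP-D3(BJ)/def2-SVP in the gas phase and a reaction energy of 7.6 kcal/mol between the reactant and the product, each at its lowest located minimum, in electronic energy at ωB97M-V/def2-TZVP//B3LYP-D3(BJ)/def2-SVP in the gas phase.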